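`O=[C:4]([N:6]=[N+:8]=[N-:1])[C:7]1(C2CC2)CCCC1`

The carbonyl carbon C4 has two groups to look at: the azide chain, attached through N6, and C7, a quaternary carbon that belongs to a cyclopentane ring and also bears a cyclopropyl group: `O=[C:4]([N:6]=[N+:8]=[N-:1])[C:7]1(C2CC2)CCCC1>>[N:1]#[N:8].O=[C:4]=[N:6][C:7]1(C2CC2)CCCC1`. The step drawn here, read from left to right, is a Curtius rearrangement.

The left side is one molecule, the acyl azide `[N-:1]=[N+:8]=[N:6][C:4](=O)[C:7]1(C2CC2)CCCC1`. Its chain runs from N6 through N8 to N1, with a formal plus charge on N8 and a formal minus charge on N1. The right side is two molecules, and neither carries a formal charge. One is dinitrogen, `[N:1]#[N:8]`, made from the two outer atoms of the chain, N8 and N1. The other is the isocyanate `O=[C:4]=[N:6][C:7]1(C2CC2)CCCC1`, which keeps N6 and has the oxygen, C4 and N6 in a row joined by two double bonds.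

One new bond appears between heavy atoms that were apart: C7-N6 forms. Two bonds are gone: C7-C4 breaks, and N6-N8 breaks. C4-N6 rises to a double bond, and N8-N1, drawn double on the left, is drawn triple on the right. C7 has carbon as its partner in the broken bond and nitrogen as its partner in the new one.

A single level serves throughout, B3LYP-D3(BJ)/def2-SVP in the gas phase, for geometries and harmonic frequencies too; in this class one molecule becomes two; the two reaction energies told here are taken between the separate, relaxed molecules of the two sides, as the product side's energy less the reactant side's; 298.15 K, every species an ideal gas at 1 atm. The electronic reaction energy of this step, -47.5 kcal/mol, becomes -59.6 kcal/mol in free energy: the correction amounts to -12.1 kcal/mol. -10.4 kcal/mol is the entropy term by itself: splitting one molecule into two trades vibration for translation and rotation; zero-point energy and thermal enthalpy make up the other -1.7 kcal/mol of the correction. Across all classes, over 8,144 computed steps in which one molecule becomes two (none larger than 24 non-hydrogen atoms), the correction has a median of -15.1 kcal/mol, and four in five lie between -17.1 kcal/mol and -13.3 kcal/mol; for a similar step of a class not counted here: take 15.1 kcal/mol off its electronic reaction energy; margin 2.0 kcal/mol. The margin is too narrow for some kinds of splitting, though, which take off about 18 kcal/mol. The 224 steps counted for this class have their median correction at -12.7 kcal/mol, and four in five of the corrections lie between -13.3 kcal/mol and -12.0 kcal/mol; this step's own correction lies inside that range. The finer rule puts the reaction energy in free energy of a further step of the class at its electronic reaction energy less 12.7 kcal/mol, margin 0.7 kcal/mol, that range's farthest reach from its median; both margins are on the correction between the two kinds of energy, neither on the level's own error. On this step, by the count of molecules alone, -47.5 kcal/mol less 15.1 kcal/mol gives -62.6 kcal/mol, 3.0 kcal/mol from the computed -59.6 kcal/mol: outside the count's margin of 2.0 kcal/mol. By the class's median, -47.5 kcal/mol less 12.7 kcal/mol, the estimate for this step is -60.2 kcal/mol: a gap of 0.6 kcal/mol to the computed -59.6 kcal/mol, inside the class's margin of 0.7 kcal/mol; on this step the class's rule is the closer of the two. For steps of this kind the more reliable ωB97M-V/def2-TZVP puts the electronic reaction energy about 9 kcal/mol lower than B3LYP-D3(BJ)/def2-SVP does, which would make it about -56 kcal/mol for this step.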